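As drawn, `C[C:4](C)=[CH:9][C:1]#[C:6][NH2:7]` is an open chain. C4 carries two methyl groups and is doubly bonded to C9, which bears one hydrogen. C9 is singly bonded to C1, C1 is triply bonded to C6, and C6 carries the amino nitrogen N7. In the product `C[C:4]1(C)[C:1]([C-:6]=[NH2+:7])=[CH:9]1` the atoms C4, C9 and C1 make a ring of three. The bond C4-C1 forms. C4-C9 drops to a single bond and C9-C1 rises to a double bond. Outside the ring, C6 is drawn with a negative charge and N7 with a positive one, C1-C6 drops from a triple to a single bond, and N7-C6 rises to a double bond.

What would one expect from these drawings alone? The forecaster reasoned that the product has to pay for a small unsaturated ring and that the reactant gives up its conjugated chain. The forecaster concluded that the step should cost energy overall. It reasoned that the amino group would take up positive charge as C6 changes character, and that this should ease the climb somewhat. The forecaster thought the two methyl groups on C4 would give no electronic help. Since the forecaster judged the step costly, it expected a transition state with the ring already largely closed. The forecaster pictured the ring closure and the charge shift toward N7 going on as a single event, and it expected no intermediate on the way.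

Now along the path itself, with C4-C1 as the bond to watch. On conventions, barriers are counted from the minimum at the reactant end of the path; unless something else is named they are given in electronic energy, in the gas phase, at B3LYP-D3(BJ)/def2-SVP; and charges are IAO charges and bond orders are Wiberg bond orders in the IAO basis.

The opening question is how close C4 and C1 stand in the middle of the stretch. The calculation finds that 52% into the stretch of the path in which the bonds change, the electronic energy at B3LYP-D3(BJ)/def2-SVP in the gas phase stands at 50.6 kcal/mol above the minimum at the reactant end of the path; C4-C1 is 2.00 Å long (bond order 0.30).

Where does the top of the hill lie? In the calculation, the transition state lies at 70% of the stretch of the path in which the bonds change. On the position of the transition state: the blind forecast that the transition state would be late holds: judged by how far the bond changes have come, the transition state is late.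

How high is that top? The calculation gives a 53.4 kcal/mol barrier in electronic energy above the minimum at the reactant end of the path at B3LYP-D3(BJ)/def2-SVP in the gas phase. Beside it, on the same geometries, stands a 55.3 kcal/mol barrier in electronic energy above the minimum at the reactant end of the path at ωB97M-V/def2-TZVP//B3LYP-D3(BJ)/def2-SVP in the gas phase. On the height: the blind forecast of 40.0 kcal/mol for the barrier in electronic energy above the minimum at the reactant end of the path at B3LYP-D3(BJ)/def2-SVP in the gas phase lies 13.4 kcal/mol under the calculated value.

What remains is the product end, where the ring bond and the energy are again the things to look at. There, 99% into the stretch of the path in which the bonds change, the electronic energy at B3LYP-D3(BJ)/def2-SVP in the gas phase stands at 49.7 kcal/mol above the minimum at the reactant end of the path; C4-C1 is 1.61 Å long (bond order 0.79).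

Does anything interrupt the route between the two ends? On the shape of the path: the blind forecast that the path would run in one stage holds: the path runs in one stage.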